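Let us start with what is drawn. The methyl member is `C[C@H:6]([C:7]#[CH:1])[CH2:9][C:8]#[N:2]` and the hydroxy member is `O[C@H:6]([C:7]#[CH:1])[CH2:9][C:8]#[N:2]`. In both, C6 carries the alkyne through C7, the cyanomethyl arm through C9, and the one group that we vary. That group sits directly on a reacting atom. C6-C9 breaks, C6-C1 forms, and N2-C7 forms, so C6 ends up in a three-membered ring with C7 and C1, as in `C[C@@H:6]1[CH:1]=[C:7]1[N:2]=[C:8]=[CH2:9]`. At the transition state the reacting atoms form a ring of six atoms.

What would one say with no numbers at hand? The forecaster pictured the stretching of the link between C6 and C9 as a partial heterolysis. It reasoned that the cyano group would steady the departing arm as an incipient anion, which should leave C6 short of electrons. The forecaster argued that an oxygen lone pair should feed such a centre better than a methyl group could. It thought that the inductive pull of oxygen and a possible internal contact in the reactant would only trim this advantage. The hydroxy member was therefore expected to have the lower barrier by a clear margin.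

Before any energy goes on the board, our convention: what follows is electronic energy at ωB97M-V/def2-TZVP on geometries from B3LYP-D3(BJ)/def2-SVP in the gas phase wherever nothing else is named, with each barrier counted from the minimum at the reactant end of the path. On the ordering, the blind forecast that the hydroxy member would have the lower barrier holds: the barrier in electronic energy above the minimum at the reactant end of the path at ωB97M-V/def2-TZVP//B3LYP-D3(BJ)/def2-SVP in the gas phase for the hydroxy member, 92.8 kcal/mol, is lower than that for the methyl member, 99.6 kcal/mol. As for the size of the separation, the blind forecast of 3.0 kcal/mol for the gap by which the hydroxy member would lie below the other, both barriers taken in electronic energy above the minimum at the reactant end of the path at ωB97M-V/def2-TZVP//B3LYP-D3(BJ)/def2-SVP in the gas phase, came out 3.8 kcal/mol too small. Written as one difference, the barrier in electronic energy above the minimum at the reactant end of the path at ωB97M-V/def2-TZVP//B3LYP-D3(BJ)/def2-SVP in the gas phase of the hydroxy member lies 6.8 kcal/mol below that of the methyl member.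

Now we look at each saddle point, and one more convention is needed: the bond orders are of Wiberg's kind, in the IAO basis and the charges are IAO charges, at B3LYP-D3(BJ)/def2-SVP. The varied group stands on C6. We ask about the breaking bond at that atom, and the optimised structures say that C6-C9 at the transition state of the hydroxy member, 2.38 Å, is longer than that bond at the transition state of the methyl member, 2.32 Å. For the nitrogen end, N2-C7 at the transition state of the methyl member, 1.64 Å, is shorter than that bond at the transition state of the hydroxy member, 1.69 Å. Within the methyl member, C6-C9 and N2-C7 are about equally far along at the transition state of the methyl member. Turning to the other member, at the transition state of the hydroxy member, C6-C1 is less advanced than C6-C9, and at the transition state of the hydroxy member, N2-C7 is further along than C6-C1. On the position along the path, the transition state is central in both members.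

Next the charges on the two ends of the breaking bond. In the calculation the charge on C6 at the transition state of the hydroxy member, 0.12 e, is more positive than that at the transition state of the methyl member, -0.07 e, and the charge on C9 at the transition state of the hydroxy member, -0.41 e, is more negative than that at the transition state of the methyl member, -0.38 e. At nitrogen, the charge on N2 at the transition state of the methyl member, -0.26 e, and that at the transition state of the hydroxy member, -0.27 e, are about the same.

Where does each step end? We find that the reaction energy in electronic energy between the minima at the two ends of the path at ωB97M-V/def2-TZVP//B3LYP-D3(BJ)/def2-SVP in the gas phase for the methyl member, 45.3 kcal/mol, is higher than that for the hydroxy member, 40.9 kcal/mol.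

That leaves the ring-closing contact. For it, C6-C1 at the transition state of the methyl member, 2.20 Å, is shorter than that bond at the transition state of the hydroxy member, 2.27 Å. Which C6-C1 distance goes with which barrier in this pair?

In this pair the lower barrier in electronic energy above the minimum at the reactant end of the path at ωB97M-V/def2-TZVP//B3LYP-D3(BJ)/def2-SVP in the gas phase goes with the longer C6-C1 distance at the transition state.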